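Let us start at the board with the bonds that change. The reactant is `C[c:2]1[c:5](N)[cH:6][nH][c:9]1O`, a five-membered ring holding one nitrogen, and the product is `C[C:2]1=[C:5](N)[CH:6]2N[C:9]12O`, in which that ring has become two fused rings. One bond forms: C9-C6 closes across the ring, between the two carbons that flank the ring nitrogen. With the nitrogen between them, C9 and C6 now make a three-membered ring, and C9, C2, C5 and C6 make a four-membered one. Nothing breaks. What else do the drawings tell us? In the product C9-C2 drops to a single bond. Next to it, C5-C2 rises to a double bond. On the other side, C5-C6 drops to a single bond. The substituents stay where they are: the hydroxyl group on C9, the methyl group on C2, the amino group on C5. So the whole event is one new bond and a reshuffling of three ring bonds. Which other reactions change the same bonds, and what can they tell us before we look at this case itself?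

The members of the class share this much: C9-C6 forms, and C9-C2 and C5-C2 and C5-C6 change their bond order, from one reactant molecule, in the RGD1 data set, computed anew at B3LYP-D3(BJ)/def2-SVP. Nothing else is shared by rule. The numbers of the class are counted over the 37 reactions of this class from the RGD1 data set that we have computed anew, each with a path of our own that joins its two ends.

Before we write an energy on the board, we fix the convention: energies are given in electronic energy at ωB97M-V/def2-TZVP//B3LYP-D3(BJ)/def2-SVP in the gas phase, unless something else is named, and a barrier is counted from the minimum at the reactant end of the path. How high do these neighbours sit? Our anchor is a median barrier of the class of 84.2 kcal/mol in electronic energy above the minimum at the reactant end of the path. How wide is the spread around it? At one end of the distribution we find a 10th-percentile barrier of the class of 80.1 kcal/mol. At the other end stands a 90th-percentile barrier of the class of 96.4 kcal/mol. And where do the products of these neighbours lie? The calculations give a median reaction energy of the class of 66.3 kcal/mol in electronic energy.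

Now we turn the card on our own molecule. How close does it come when our reaction is kept out of the count? We find that the class card's estimate of 84.4 kcal/mol for the barrier in electronic energy above the minimum at the reactant end of the path at ωB97M-V/def2-TZVP//B3LYP-D3(BJ)/def2-SVP in the gas phase, made without this reaction, came out 2.7 kcal/mol too high. How much trust does such a number deserve among its own neighbours? The test of the card on itself yields a mean absolute error of 6.6 kcal/mol for the card's own estimate of the barrier in electronic energy (the median of the other members), each member left out in turn. We can also count the close calls: for 16% of the members the left-out estimate lies within two kcal/mol of the calculated barrier.

Next we turn to what the calculation finds for this reaction itself. The closure of the new bond costs a barrier of 81.7 kcal/mol in electronic energy above the minimum at the reactant end of the path at ωB97M-V/def2-TZVP//B3LYP-D3(BJ)/def2-SVP in the gas phase. What does the bicyclic product give back? For the step from end to end we have a reaction energy of 63.2 kcal/mol in electronic energy between the minima at the two ends of the path at ωB97M-V/def2-TZVP//B3LYP-D3(BJ)/def2-SVP in the gas phase. Where along the path does the saddle point sit? By the calculation, this is a central transition state.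

That leaves the geometry. The reacting atoms C6 and C9 form a ring of three with the bridging nitrogen at the transition state, and the one distance we can ask about is the forming bond. How far apart are the two carbons among the neighbours? The card has a median C9-C6 length of 1.88 Å at the transition states of the class. The optimised saddle point of our own reaction has C9-C6 measuring 1.90 Å at the transition state. And how did the card do on this length? Here the class card's estimate of 1.88 Å for C9-C6 at the transition state, made without this reaction, came out 0.02 Å too short.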